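Which bonds have to be made and broken in `CCC(=O)[C:2](/[CH:5]=[CH:1]\[CH:7]=[CH2:8])=[O:3]>>CCC(=O)[C:2]1=[CH:5][CH:1]=[CH:7][CH2:8][O:3]1`?

The step drawn here, read from left to right, is a 6 pi electrocyclic ring closure.

Which bond is new? C8-O3 forms, joining two atoms that are apart in the reactant. No bond breaks outright: every other change is a change of order along the chain.

What is the reactant? It is an open chain with O3 at one end and C8 at the other. C8 is a terminal methylene carbon, joined by a double bond to C7. C7 is joined by a single bond to C1, C1 by a double bond to C5, C5 by a single bond to C2, and C2 by a double bond to O3. Across the double bond between C5 and C1, the atoms C2 and C7 stand cis as drawn.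

Which bonds change order? C7-C1 rises to a double bond, and C5-C2 rises to a double bond as well. C8-C7 drops to a single bond, C1-C5 drops to a single bond, and C2-O3 drops to a single bond.

What sits at the reacting atoms? C8 carries two hydrogens, and C7, C1 and C5 carry one hydrogen each. O3 carries nothing beyond C2. C2 carries the one substituent of the chain, a propanoyl group, which holds another carbonyl group and is drawn unchanged on both sides of the reaction.

What is new in `CCC(=O)[C:2]1=[CH:5][CH:1]=[CH:7][CH2:8][O:3]1`? It has a six-membered ring of five carbons and one oxygen. O3 now bears two carbons, C2 and C8, and C2 still bears the propanoyl group.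

Geometries from B3LYP-D3(BJ)/def2-SVP; on them electronic energies in the gas phase, barriers from the reactant at its lowest located minimum.

This step's barrier is 22.3 kcal/mol at M06-2X/def2-TZVP and 21.3 kcal/mol at ωB97M-V/def2-TZVP: it moves by -1.0 kcal/mol.

The 171 steps of its class computed alike show -0.4 kcal/mol in the median for that change, eight of ten between -1.0 kcal/mol and +0.2 kcal/mol: this step lies at the lower edge of that span.

A small median move, -0.4 kcal/mol: on a next step of this class computed alike allow for 0.6 kcal/mol around the barrier at M06-2X/def2-TZVP with the median added: so near the sum came to the barrier at ωB97M-V/def2-TZVP in eight of ten or more of these steps.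

Tried on this step: 21.9 kcal/mol expected, 21.3 kcal/mol found at ωB97M-V/def2-TZVP: off by 0.6 kcal/mol, inside the allowance.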